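`COc1ccc([N:4]2[CH2:5][C:1]2(C#N)C#N)cc1>>COc1ccc([N+:4](=[CH2:5])[C-:1](C#N)C#N)cc1`

`N#C[C:1]1(C#N)[CH2:5][N:4]1c1ccncc1>>N#C[C-:1](C#N)[N+:4](c1ccncc1)=[CH2:5]`

The two reactions drawn here belong to one class: read from left to right, each is a ring opening of an aziridine to an azomethine ylide.

The 4-methoxyphenyl member and the 4-pyridyl member share one core: a three-membered aziridine ring made of the nitrogen N4, the methylene carbon C5 and the ring carbon C1. C1 carries two cyano groups, and C5 carries two hydrogens. N4 is bonded to C1, to C5 and to one aryl group outside the ring. The bond changes are the same in both reactions: C1-C5 breaks, which opens the ring, and N4-C5 rises to a double bond. No bond forms between atoms that were unbonded, and N4 keeps all three of its neighbours.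

The one group that changes is the aryl group on N4. In the 4-methoxyphenyl member it is a benzene ring with a methoxy group on the carbon opposite the point of attachment. In the 4-pyridyl member it is a pyridine ring, joined to N4 through the carbon opposite the ring nitrogen. In both, the changed group stands on N4, an atom bonded directly to both ends of the breaking bond, and the two groups differ at the opposite end of the six-membered ring.

Each product is an open-chain azomethine ylide with C5, N4 and C1 in a row. N4 carries a formal positive charge, C1 carries a formal negative charge along with its two cyano groups, and the molecule as a whole is neutral. The six-membered ring on N4 comes through unchanged as drawn.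

The geometries come from B3LYP-D3(BJ)/def2-SVP for both levels; for either member a barrier is the height above the reactant at its lowest located minimum; gaps of 1.0 kcal/mol or less are left uncalled; every barrier below is an electronic energy in the gas phase.

At B3LYP-D3(BJ)/def2-SVP, the 4-methoxyphenyl member has a barrier of 23.8 kcal/mol and the 4-pyridyl member one of 25.2 kcal/mol; between the two lies a gap of 1.4 kcal/mol, the 4-methoxyphenyl member being the lower.

The 4-methoxyphenyl member's barrier stands at 24.4 kcal/mol and the 4-pyridyl member's at 25.7 kcal/mol at B3LYP-D3(BJ)/def2-TZVP, a gap of 1.3 kcal/mol with the 4-methoxyphenyl member as the lower.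

From B3LYP-D3(BJ)/def2-SVP to B3LYP-D3(BJ)/def2-TZVP the 4-methoxyphenyl member's barrier moves by +0.6 kcal/mol and the 4-pyridyl member's by +0.5 kcal/mol: the gap (the 4-pyridyl member's barrier less the 4-methoxyphenyl member's) goes from +1.4 kcal/mol to +1.3 kcal/mol and so moves by 0.1 kcal/mol.

Over 90 counted pairs, made of 50 reactions of this class, barriers move by 0.6 kcal/mol in the median, gaps by 0.1 kcal/mol, each taken without its sign; in eight of ten pairs the gap moves by 0.1 kcal/mol at most; of the 16 pairs whose gap is called at B3LYP-D3(BJ)/def2-SVP, the order at B3LYP-D3(BJ)/def2-TZVP is the same in 14, the reverse in none and too close to call in 2; this pair is one of those counted.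

Should a further pair of this class come up, the gap at B3LYP-D3(BJ)/def2-TZVP is estimated as the gap at B3LYP-D3(BJ)/def2-SVP, plus or minus 0.1 kcal/mol in eight cases of ten; a single barrier is another matter: its median move, 0.6 kcal/mol, is at least twice the gap's, 0.1 kcal/mol; the 0.1 kcal/mol comes from the spread of the gaps' moves and says nothing of the error of either level.

This pair's own move of the gap, 0.1 kcal/mol, lies within the 0.1 kcal/mol that covers eight cases of ten; the 4-methoxyphenyl member has the lower barrier at B3LYP-D3(BJ)/def2-SVP and at B3LYP-D3(BJ)/def2-TZVP alike: the order holds.

How often such an estimate holds was counted on some computed cases of the class; for further cases it may hold less often.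

Outside that comparison, on the same geometries, the more reliable ωB97M-V/def2-TZVP gives barriers of 31.7 kcal/mol for the 4-methoxyphenyl member and 33.5 kcal/mol for the 4-pyridyl member.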